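In the reaction `C1C[C@]23C(C4=CC(C[C@@H](/[C:2]([O:7][CH2:8][CH:4]=[CH2:6])=[CH:5]/CC)N)=CC(=CN4C3=CCCC2)OC)=CC=1>>C1C=CC[C@@]23CCCC=C3N3C(C=12)=CC(=CC(=C3)OC)C[C@H](N)[C:2]([C@H:5](CC)[CH2:6][CH:4]=[CH2:8])=[O:7]`, the bond C6-C5 has to form and the bond C8-O7 has to break. In kind, the step is the Claisen rearrangement of an allyl enol ether. The drawn structures show the rest of the bonding change: C2-C5 drops to a single bond, O7-C2 becomes double, C4-C8 becomes double, and C6-C4 turns into a single bond. In the reactant, C8 is a methylene carbon attached to O7, C4 carries one hydrogen, and C6 is a terminal methylene carbon. C5 bears an ethyl group and one hydrogen. C2 bears O7, C5 and a carbon with an amino group, and a further methylene group joins that carbon to the fused ring system. In the product, C5 is a stereocentre that holds the ethyl group, one hydrogen, C2 and C6; C2 is a ketone carbon; and C4 and C8 form a terminal alkene. The drawing settles none of the numbers, and three questions remain open. How long are the forming and breaking bonds at the transition state? What bond orders do the reacting bonds have there? How high does the barrier lie?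

For the bond that breaks, the optimised reactant has C8-O7 at 1.44 Å at the path's reactant end. The saddle point shows C6-C5 of length 2.24 Å and C8-O7 at 1.90 Å in the transition state. For the bond that forms, the calculation places C6-C5 at 1.55 Å at the product end. Bond orders are of Wiberg's kind, by GFN2-xTB. The saddle point carries a C6-C5 bond order of 0.33 in the transition structure and a C8-O7 bond order of 0.44. Among the bonds drawn double in the reactant, the same structure has a C2-C5 bond order of 1.45 and a C6-C4 bond order of 1.54. Next to these stand an O7-C2 bond order of 1.37 and a C4-C8 bond order of 1.38.

The energies come next. The neural network potential OrbMol v2 gave both energies and geometries. For the energies, barriers start from the starting minimum, as gas-phase electronic energy, except where stated. The computation yields a barrier that comes to 27.5 kcal/mol. Where does the step finish in energy? The computed balance is a reaction energy that comes to -21.1 kcal/mol from one end of the path to the other. The path began from one starting conformer. The potential aims to copy ωB97M-V with def2-TZVPD. The energy of the saddle point was lowered by three tenths of a kcal/mol, a shift fitted to DFT on like steps.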